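At first sight of the structures the forecaster thought that a plain hydrocarbon diene and an aldehyde with no catalyst would be a demanding pair. The step as drawn is `C/[CH:8]=[CH:1]\[CH:6]=[CH2:4].Fc1cccc([CH:9]=[O:7])c1>>C[C@H:8]1[CH:1]=[CH:6][CH2:4][C@H:9](c2cccc(F)c2)[O:7]1`. As drawn, from left to right, this step is a hetero-Diels-Alder reaction of a diene with a heterodienophile. Partner A is `[CH2:4]=[CH:6]/[CH:1]=[CH:8]\C`, which bears C1, C4, C6 and C8, and partner B is `[O:7]=[CH:9]c1cccc(F)c1`, which bears O7 and C9.

On the drawing, C4 is the unsubstituted end of the diene, C8 is the end with the methyl group, C9 is the aldehyde carbon with the fluorinated aryl ring, and O7 is its oxygen. Two bonds form, C4-C9 and C8-O7, and they close a six-membered ring that holds one oxygen. C1-C8 and C4-C6 drop to single bonds, C9-O7 drops to a single bond as well, and C6-C1 rises to a double bond. The methyl group stays on C8 and the aryl ring stays on C9.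

The forecaster reasoned that C9 would be the end of the aldehyde most ready to take on a new bond. It reasoned that C4-C9 should therefore form ahead of C8-O7. The forecaster judged oxygen to be a poorer partner for early bond formation. The forecaster expected C8-O7 to trail well behind. The methyl group on C8 was thought to push the aldehyde away from C8 and to stretch C8-O7 further. The forecaster expected that same methyl group to add to the cost of the climb. From all this a stretched C8-O7 distance should stand beside a tighter C4-C9 distance. The forecaster concluded that one bond well advanced and one barely started would average out to a transition state in the middle of the path.

Start with the cost of the climb: here the level is ωB97M-V/def2-TZVP//B3LYP-D3(BJ)/def2-SVP in the gas phase, energies are told in electronic energy and a barrier is measured from the separated molecules, save where something else is named. One way to split the climb is by partner, and there the 33.1 kcal/mol of electronic energy to distort partner A, the 11.8 kcal/mol of electronic energy to distort partner B and the electronic interaction energy of -22.5 kcal/mol between them add up to the barrier of 22.4 kcal/mol in electronic energy above the separated molecules at B3LYP-D3(BJ)/def2-SVP in the gas phase. The figure to carry forward is a barrier of 27.8 kcal/mol at ωB97M-V/def2-TZVP//B3LYP-D3(BJ)/def2-SVP in the gas phase, in electronic energy, above the separated molecules. The blind forecast of 31.0 kcal/mol for the barrier in electronic energy above the separated molecules at ωB97M-V/def2-TZVP//B3LYP-D3(BJ)/def2-SVP in the gas phase lies 3.2 kcal/mol over the calculated value. For the whole step, the calculation has a reaction energy of -26.3 kcal/mol at ωB97M-V/def2-TZVP//B3LYP-D3(BJ)/def2-SVP in the gas phase, in electronic energy, between the separate, relaxed molecules of the two sides.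

Now to the geometry at the top of the climb. The transition state is endo, and its reacting atoms form a ring of six atoms. The saddle point carries a single imaginary frequency of 528i cm-1, and the path has a single stage. The optimised structure has C4-C9 measuring 2.10 Å at the transition state. The forecast of 2.08 Å for C4-C9 is 0.02 Å shorter than the calculated value and counts as a hit. The second new bond comes out with C8-O7 measuring 1.99 Å. The forecast of 2.45 Å for C8-O7 is 0.46 Å longer than the calculated value. At the far end of the path the new ring has C4-C9 measuring 1.53 Å at the product end of the path and C8-O7 measuring 1.42 Å.

How far have the bonds come at the saddle point? For this question, by bond order is meant the Wiberg bond order in the IAO basis, by charge the IAO charge, at B3LYP-D3(BJ)/def2-SVP. The new bonds show C4-C9 with a bond order of 0.44 at the transition state and C8-O7 with a bond order of 0.37. Along the old chain of partner A the calculation has C6-C1 with a bond order of 1.46, C4-C6 with a bond order of 1.40 and C1-C8 with a bond order of 1.39. On partner B stands C9-O7 with a bond order of 1.41. C4-C9 has covered 44% of the way to its product bond order, and C8-O7 has covered 39% of the way to its product bond order. Along the path C4-C9 and C8-O7 change together. The two bonds are thus more nearly in step than in the forecast, which had C8-O7 trailing well behind. Between the two molecules, partner A has given up 0.23 e of charge at the transition state, and partner B has taken up 0.23 e of charge at the transition state. On average the two forming bonds stand at 41% of their change in bond order at the transition state. As to where the saddle point stands on the path, the blind forecast that the transition state would be central holds: the transition state is central.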